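`C[C@@:3]12CC[C@@H:5]([CH:2]=[N:8]1)[N:9]=[N:6]2>>C[C:3]1=[N:8][CH:2]=[CH:5]CC1.[N:9]#[N:6]`

`CS[C@@H]1C[C@:3]2(C)[N:8]=[CH:2][C@H:5]1[N:9]=[N:6]2>>CS[C@@H]1C[C:3](C)=[N:8][CH:2]=[CH:5]1.[N:9]#[N:6]`

The two reactions drawn here belong to one class: read from left to right, each is a retro-Diels-Alder loss of dinitrogen from the bridged adduct of an azine and an alkene or allene.

Single change between the two: on the ring carbon bonded directly to C5, the hydrogen member has a hydrogen and the methylthio member has a methylthio group, attached through sulfur. That carbon has no label and is a plain methylene in the hydrogen member. It gains and loses no bond in the reaction; it sits next to C5, which loses one. The rest of the drawing is identical.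

Each reactant is a bicycle with bridgeheads C3 and C5, and C3 also carries a methyl group. Three bridges of two atoms each join the bridgeheads: N6-N9, C2-N8 and a two-carbon bridge, the one that holds the changed position. Every ring of the bicycle is six-membered.

In both members, C3-N6 and N9-C5 break, and no bond forms. C3-N8 rises to a double bond, C5-C2 rises to a double bond, N6-N9 rises to a triple bond, and C2-N8 drops to a single bond. N6 and N9 leave as dinitrogen. The other product is a monocyclic six-membered ring containing N8, with the methyl group on C3 and, in the methylthio member, the methylthio group on its original carbon.

For either member a barrier is the height above the reactant at its lowest located minimum; the barriers are given at B3LYP-D3(BJ)/def2-SVP, in the gas phase, all of them; both kinds of energy rest on the geometries computed at B3LYP-D3(BJ)/def2-SVP, and the harmonic frequencies are computed there too; which barrier is the lower is said only for gaps over 1.0 kcal/mol; a zero-point-corrected energy holds the electronic energy and the zero-point energy of the harmonic vibrations.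

The hydrogen member's barrier stands at 7.1 kcal/mol and the methylthio member's at 6.0 kcal/mol in electronic energy; the gap is 1.1 kcal/mol, and the lower barrier is the methylthio member's.

The hydrogen member comes to a barrier of 5.3 kcal/mol in the zero-point-corrected energy, the methylthio member to one of 4.4 kcal/mol: the two lie 0.9 kcal/mol apart, too close to call.

The barriers move by -1.8 kcal/mol for the hydrogen member and by -1.6 kcal/mol for the methylthio member between electronic energy and the zero-point-corrected energy; taken as the methylthio member's barrier less the hydrogen member's, the gap is -1.1 kcal/mol in electronic energy and -0.9 kcal/mol in the zero-point-corrected energy, a move of 0.2 kcal/mol.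

Over 416 counted pairs, made of 385 reactions of this class, a gap moves by 0.1 kcal/mol in the median where a barrier moves by 1.9 kcal/mol (sizes alone), and by 0.1 kcal/mol or less in eight pairs of ten; of the 71 pairs with a called gap in electronic energy the order is the same in the zero-point-corrected energy for 59, the other way round for none and too close to call for 12; this pair is among those counted.

Where a further pair of the class comes in, the gap in electronic energy stands for the gap in the zero-point-corrected energy, give or take 0.1 kcal/mol in eight cases of ten; the barriers themselves move at least twice as far: 1.9 kcal/mol in the median against 0.1 kcal/mol; how true the harmonic treatment is lies outside these numbers.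

The gap of this pair moves by 0.2 kcal/mol, which lies beyond the 0.1 kcal/mol that covers eight cases of ten; the methylthio member has the lower barrier in electronic energy; in the zero-point-corrected energy the two are too close to call.

How often such an estimate holds was counted on some computed cases of the class; for further cases it may hold less often.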